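Take the drawn structures and nothing else: `[C@@]1(C(O)=O)([C@@H:4]2[C@]([C@@H](C(=C)C[C@H]2OC(=O)c2ccccc2)CCC(C)=O)(C)CCC1)C.O=C1c2c(C(=O)[N:5]1[O:3])cccc2>>C1C[C@]([C:4]2[C@](C1)([C@@H](C(=C)C[C@H]2OC(c1ccccc1)=O)CCC(=O)C)C)(C(O)=O)C.O=C1[N:5](C(c2ccccc21)=O)[OH:3]`. This is a hydrogen atom transfer to the phthalimide N-oxyl radical. In the substrate, H4 sits on the ring-fusion carbon C4. In the phthalimide oxyl, O3 sits on N5 and is drawn as the radical centre. C4-H4 breaks and H4-O3 forms, which leaves C4 as the carbon radical on the right.

What can be reasoned from that alone? The forecaster had the drawings, the changing bonds, the method and the questions, and no number. The forecaster reasoned that the stabilised oxyl radical would form a fairly weak oxygen-hydrogen bond, weaker than the tertiary carbon-hydrogen bond being broken. The step should then be uphill, and the hydrogen should sit nearer to oxygen at the saddle point. The forecaster judged C4 hard to approach for a nearly planar radical that needed a roughly linear arrangement of C4, H4 and O3. It expected the nearby acyloxy and carboxylic acid groups to withdraw electron density and reduce polar stabilisation of the transition state. Tertiary substitution should help the developing radical, but the forecaster concluded that this help would not fully offset those penalties. The forecaster reasoned that a tighter transition state would add to the barrier in free energy.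

Any number needs its basis stated. Energies are gas-phase free energy (298 K and 1 atm, low modes after Grimme), counted from the two partners' complex. Both geometries and energies were computed with OrbMol v2, which is a neural network potential. The potential aims to copy ωB97M-V/def2-TZVPD. Every electronic energy carries a correction from a small network trained on like steps at the potential's target DFT level.

How long is C4-H4 in the transition state? The reactant has a C4-H4 distance of 1.10 Å at the path's start, and the saddle point has C4-H4 measuring 1.35 Å in the transition state. The guess of 1.33 Å for C4-H4 came out 0.02 Å too short.

Then the forming bond, H4-O3. The product has H4-O3 measuring 0.98 Å at the end of the path, and the saddle point shows an H4-O3 separation of 1.22 Å in the transition structure. The guess of 1.20 Å for H4-O3 ended up 0.02 Å too short.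

The structures say nothing about the length of N5-O3, so that has to be checked too. The calculation reports N5-O3 at 1.25 Å at the path's reactant end, then N5-O3 at 1.32 Å in the transition structure and N5-O3 at 1.36 Å at the path's product end.

Lengths leave the energy open. How do the two sides of the step compare? The calculation arrives at a reaction energy of 7.1 kcal/mol from start to end of the path, where the products remain together as one complex. And what must be paid to reach the transition state? The step carries a barrier of 20.3 kcal/mol. The blind guess of 21.0 kcal/mol for the barrier was 0.7 kcal/mol too high. One arrangement and conformer of the partners was followed, and a lower one is not ruled out. A hydrogen bond that is not drawn joins the former H4 to an ester oxygen at the end. Thermal terms come from the potential without the correction.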